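`C[C@@H:1]1[CH:6]=[C:5](c2cccc(F)c2)[CH2:2][C:9]1=[O:4]`

Start with what sits on and around the reacting atoms. The reactant is a five-membered ring ketone. C9 is the carbonyl carbon and carries O4. One neighbour of C9 is C1, which bears a methyl group and one hydrogen. The other neighbour is C2, a plain methylene. C1 is bonded onward to C6, and C2 to C5. The ring double bond joins C6 and C5, and C5 carries the fluorophenyl ring.

The step as drawn: `C[C@@H:1]1[CH:6]=[C:5](c2cccc(F)c2)[CH2:2][C:9]1=[O:4]>>C/[CH:1]=[CH:6]\[C:5](c1cccc(F)c1)=[CH2:2].[C-:9]#[O+:4]`.

The step drawn here, read from left to right, is a cheletropic loss of carbon monoxide from a cyclic ketone to a diene.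

Reading the two sides against each other, C1-C9 breaks and C2-C9 breaks, and C9 leaves with O4. C1-C6 rises to a double bond, C5-C2 rises to a double bond, and C6-C5 drops to a single bond. C9-O4 ends as the triple bond of carbon monoxide.

The forecaster reasoned that the leaving carbon must withdraw evenly from two saturated carbons of a rigid ring, which should cost energy. The forecaster expected the growing conjugation to help at the saddle point. The aryl and methyl groups should trim the barrier slightly, but neither would change the nature of the step. The forecaster reasoned that two carbon-carbon single bonds would be traded for one extra carbon-carbon pi bond and the strong triple bond of carbon monoxide. The forecaster concluded that the products should lie above the reactant in electronic energy.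

For the energies: unless something else is named, an energy here is an electronic energy at ωB97M-V/def2-TZVP on geometries from B3LYP-D3(BJ)/def2-SVP in the gas phase, and a barrier is counted from the reactant at its lowest located minimum.

The calculation gives the saddle point a barrier of 60.3 kcal/mol in electronic energy above the reactant at its lowest located minimum at ωB97M-V/def2-TZVP//B3LYP-D3(BJ)/def2-SVP in the gas phase.

The blind forecast of 47.0 kcal/mol for the barrier in electronic energy above the reactant at its lowest located minimum at ωB97M-V/def2-TZVP//B3LYP-D3(BJ)/def2-SVP in the gas phase came out 13.3 kcal/mol too low.

Next along the ladder of energy kinds comes a barrier of 57.6 kcal/mol in electronic energy with zero-point energy above the reactant at its lowest located minimum at ωB97M-V/def2-TZVP//B3LYP-D3(BJ)/def2-SVP in the gas phase. Then comes a barrier of 58.0 kcal/mol in enthalpy above the reactant at its lowest located minimum at ωB97M-V/def2-TZVP//B3LYP-D3(BJ)/def2-SVP in the gas phase.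

The free energy of activation is the gap in free energy between the saddle point and the reactant, the quantity that a rate constant depends on. For this step the calculation has a barrier of 57.3 kcal/mol in free energy (harmonic, 1 atm) above the reactant at its lowest located minimum at ωB97M-V/def2-TZVP//B3LYP-D3(BJ)/def2-SVP in the gas phase. Going from electronic energy to free energy (harmonic, 1 atm) at B3LYP-D3(BJ)/def2-SVP in the gas phase lowers the barrier, counted from the reactant at its lowest located minimum, by 3.0 kcal/mol.

A separate treatment of the low modes brings a barrier of 57.2 kcal/mol in free energy (low modes after Grimme, 1 atm) above the reactant at its lowest located minimum at ωB97M-V/def2-TZVP//B3LYP-D3(BJ)/def2-SVP in the gas phase. Switching the standard state brings a barrier of 57.3 kcal/mol in free energy (harmonic, 1 M) above the reactant at its lowest located minimum at ωB97M-V/def2-TZVP//B3LYP-D3(BJ)/def2-SVP in the gas phase, and the same switch with the low modes treated that way brings a barrier of 57.2 kcal/mol in free energy (low modes after Grimme, 1 M) above the reactant at its lowest located minimum at ωB97M-V/def2-TZVP//B3LYP-D3(BJ)/def2-SVP in the gas phase.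

Then the starting point of the count. The end of the path is a starting point of its own, and it carries a barrier of 60.2 kcal/mol in electronic energy above the minimum at the reactant end of the path at ωB97M-V/def2-TZVP//B3LYP-D3(BJ)/def2-SVP in the gas phase.

Last, where the step leads. The path has a reaction energy in electronic energy between the minima at the two ends of the path at ωB97M-V/def2-TZVP//B3LYP-D3(BJ)/def2-SVP in the gas phase that comes to 25.3 kcal/mol. It also has a reaction energy in electronic energy between the minima at the two ends of the path at B3LYP-D3(BJ)/def2-SVP in the gas phase that comes to 30.0 kcal/mol. The two sides have a reaction energy in electronic energy between the separate, relaxed molecules of the two sides at ωB97M-V/def2-TZVP//B3LYP-D3(BJ)/def2-SVP in the gas phase that comes to 27.2 kcal/mol.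

The blind forecast of 17.0 kcal/mol for the reaction energy in electronic energy between the separate, relaxed molecules of the two sides at ωB97M-V/def2-TZVP//B3LYP-D3(BJ)/def2-SVP in the gas phase came out 10.2 kcal/mol too low.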